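Question: what does the step `O=C[C@H]1[C@H](c2ccccc2)[C@@H:9]2[C:4](=O)[O:7][C@H:2]1[CH:8]=[CH:5]2>>O=[C:4]=[O:7].O=C[C@H]1[C@H](c2ccccc2)[CH:9]=[CH:5][CH:8]=[CH:2]1` do to its bonds, and what does the calculation make of this step and of a further one of its class? C9 carries one hydrogen and is bonded to the ester carbon C4, to the alkene carbon C5 and to the ring carbon that bears the phenyl group. C2 carries one hydrogen and is bonded to the ester oxygen O7, to the alkene carbon C8 and to the ring carbon that bears the formyl group. As drawn, from left to right, this step is a retro-Diels-Alder loss of carbon dioxide from the bicyclic adduct of a 2-pyrone and an alkene. The reactant is bicyclic, and each of the three rings that can be traced through its two bridgeheads has six atoms. C9 and C2 are the bridgeheads, linked by the ester bridge, the alkene bridge and the saturated bridge of the two substituted carbons. Two bonds break: C9-C4 and C2-O7. The product side holds two molecules. One is carbon dioxide, made up of C4, O7 and the carbonyl oxygen on C4, and in it O7-C4 rises to a double bond. The other is a monocyclic diene with a six-membered all-carbon ring. In the diene, C9-C5 and C8-C2 are new double bonds, and C5-C8 drops to a single bond. C9 and C2 are stereocentres in the reactant, and in the diene each is an alkene carbon bearing one hydrogen. A reaction energy is the difference between the separate, relaxed molecules of the two sides; the energies are electronic, in the gas phase; both levels are run on one set of geometries, from B3LYP-D3(BJ)/def2-SVP. This step's reaction energy is -3.9 kcal/mol at B3LYP-D3(BJ)/def2-SVP and -11.1 kcal/mol at B3LYP-D3(BJ)/def2-TZVP, a shift of -7.2 kcal/mol. In this class, with 384 steps counted, shifts run from -7.5 kcal/mol to -6.2 kcal/mol in eight cases of ten, with a median of -6.7 kcal/mol; this step is among those counted and lies inside that span. On a further step of the class, the estimate of the reaction energy at B3LYP-D3(BJ)/def2-TZVP is the value at B3LYP-D3(BJ)/def2-SVP less 6.7 kcal/mol, give or take 0.8 kcal/mol, as far as that span reaches from the median; such a margin covers the move from one level to the other and says nothing of the error left at the second. Applied to this step, the rule turns -3.9 kcal/mol into -10.6 kcal/mol (less 6.7 kcal/mol), where B3LYP-D3(BJ)/def2-TZVP gives -11.1 kcal/mol; the difference, 0.5 kcal/mol, is inside the margin.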